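A: In `COC[C:3](C)(C)[C:5](=[O:7])[N-:4][Cl:6]`, C3 bears two methyl groups and a methoxymethyl group and is joined to the carbonyl carbon C5. C5 carries O7 and N4. N4 holds the negative charge and the chlorine Cl6.

B: And where does that anion go?

A: The step as drawn is `COC[C:3](C)(C)[C:5](=[O:7])[N-:4][Cl:6]>>COC[C:3](C)(C)[N:4]=[C:5]=[O:7].[Cl-:6]`.

A: The step drawn here, read from left to right, is a Hofmann rearrangement of an N-haloamide anion to an isocyanate and a halide ion.

B: Then what has to change at the reacting atoms?

A: C3-N4 forms, while C3-C5 and N4-Cl6 break. C5-N4 rises to a double bond, and the chlorine ends up as a free chloride ion.

B: That is three bonds in one elementary step, with C3 moving from carbon to nitrogen. Does anything interrupt the path between the two ends?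

A: The path runs in one stage.

B: What are the distances at the start, and at the saddle point?

A: The optimised anion has a C3-C5 distance of 1.56 Å at the reactant end of the path and an N4-Cl6 distance of 1.82 Å. The saddle point has 2.20 Å for C3-N4 and 1.80 Å for C3-C5 and 2.41 Å for N4-Cl6 at the transition state. On the other side stands a C3-N4 distance of 1.46 Å at the product end of the path.

B: How far has each bond come at that point?

A: For that we need a measure: by bond order is meant the Wiberg bond order in the IAO basis, by charge the IAO charge, at B3LYP-D3(BJ)/ma-def2-SVP (with p functions on hydrogen). N4-Cl6 stands at 64% of its change in bond order at the transition state, and C3-C5 stands at 42% of its change in bond order. For the new bond, C3-N4 stands at 23% of its change in bond order. Along the path C3-N4 lags behind N4-Cl6, and along the path C3-C5 changes before C3-N4.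

B: Where does that put the saddle point between the two ends?

A: The three forming and breaking bonds have made 43% of their change in bond order on average at the transition state, and this is a central transition state. The calculation also assigns it a synchronicity of 0.76 at the transition state.

B: What about the two bonds at C5, the atom that loses C3?

A: The saddle point has a C5-N4 bond order of 1.78 at the transition state and a C5-O7 bond order of 1.58.

B: Which atoms carry the charge as the chlorine leaves?

A: Cl6 starts with a charge of -0.15 e on Cl6 at the reactant end of the path and reaches a charge of -0.70 e on Cl6 at the transition state. N4 starts with a charge of -0.53 e on N4 at the reactant end of the path and reaches a charge of -0.34 e on N4 at the transition state.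

B: How high is the barrier, then?

A: Energies are given in electronic energy at ωB97X-D/def2-TZVP//B3LYP-D3(BJ)/ma-def2-SVP (with p functions on hydrogen) in a conductor-like polarizable continuum model of water and a barrier is counted from the minimum at the reactant end of the path, unless something else is named; the geometries were optimised in that medium too. Reaching the saddle point takes a 21.5 kcal/mol barrier in electronic energy above the minimum at the reactant end of the path at ωB97X-D/def2-TZVP//B3LYP-D3(BJ)/ma-def2-SVP (with p functions on hydrogen) in a conductor-like polarizable continuum model of water.

B: And where does the step end?

A: The isocyanate and the chloride ion finish with a -45.8 kcal/mol reaction energy in electronic energy between the minima at the two ends of the path at ωB97X-D/def2-TZVP//B3LYP-D3(BJ)/ma-def2-SVP (with p functions on hydrogen) in a conductor-like polarizable continuum model of water.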